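Problem. Take the reaction `O=[C:2]=[O:9].C=[C:5]1[CH2:6][CH:8]1O>>C=[C:5]([C:2](=O)[OH:9])/[CH:6]=[CH:8]\O`, in which two molecules combine to one. How high is the barrier, and what is the reaction energy? The answer is wanted in the following convention. The RGD1 data set gives the saddle point and the energies: electronic energies at B3LYP-D3/TZVP in the gas phase, each side as the set optimised it, each molecule on its own. Ours, on the set's geometries, are the bond orders (Wiberg, IAO basis) and the IAO charges, at B3LYP-D3(BJ)/def2-SVP. The set assigned the saddle point to this reaction with a trained classifier, and it reports no path followed from it at a DFT level.

Solution. What has to be known at the start is which bonds change, and the drawn structures tell that. In the reactant `C=[C:5]1[CH2:6][CH:8]1O`, C5, C6 and C8 make up a three-membered ring, C6 carries H6 and C8 carries the hydroxyl group. In the product `C=[C:5]([C:2](=O)[OH:9])/[CH:6]=[CH:8]\O` that ring is open: C5-C8 breaks and C6-H6 breaks. The carbon dioxide carbon is now attached to the former ring carbon, so C2-C5 forms, and O9-H6 forms to give the acid group. C8-C6 rises to a double bond, and C2-O9 drops to a single bond.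

What kind of transition state holds all this? The reacting atoms C2, C5, C8, C6, H6 and O9 form a ring of six atoms there.

How far has each bond changed at the saddle point? On the carbon skeleton, C2-C5 has made 87% of its change in bond order at the transition state, and C5-C8 has made 87% of its change in bond order. On the hydrogen, C6-H6 has made 19% of its change in bond order, and O9-H6 has made 15% of its change in bond order. The optimised structure shows lengths of 1.58 Å for C2-C5 and 1.78 Å for O9-H6 and 2.40 Å for C5-C8 and 1.13 Å for C6-H6. How do skeleton and hydrogen transfer compare? C5-C8 is further along than C6-H6 at the transition state, and at the transition state, O9-H6 is less advanced than C2-C5.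

Where does the saddle point stand overall? By bond orders, on average the four forming and breaking bonds stand at 52% of their change in bond order at the transition state, and the saddle point is central.

How high is the climb? The calculation finds a barrier above the separate reactants that comes to 39.4 kcal/mol. What does the product side give back? The computed answer is a reaction energy of -19.9 kcal/mol. And the way back? It meets a reverse barrier of 59.3 kcal/mol above the product.

In short: a barrier of 39.4 kcal/mol above the separate reactants at B3LYP-D3/TZVP; a reaction energy of -19.9 kcal/mol at B3LYP-D3/TZVP.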